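`CC(=O)[C:9]1=[CH:4][C@H:2](C)[S:3](=O)(=O)[CH2:8]1>>CC(=O)[C:9](/[CH:4]=[CH:2]/C)=[CH2:8].O=[S:3]=O`

`C[C:9]1=[CH:4][C@@H:2](C)[S:3](=O)(=O)[CH2:8]1>>C[C:9](/[CH:4]=[CH:2]/C)=[CH2:8].O=[S:3]=O`

One class holds both reactions shown: taken from left to right as drawn, either one is a cheletropic loss of sulfur dioxide from a 3-sulfolene to a diene.

In both the acetyl member and the methyl member, the left-hand side is one molecule, a five-membered ring of four carbons and one sulfur, and the right-hand side is two molecules, an open-chain diene and sulfur dioxide. On the left-hand side of each reaction, S3 carries two oxygens and is bonded to C2 and C8, and the ring double bond joins C9 and C4. On the right-hand side, S3 and its two oxygens form the separate sulfur dioxide, and the diene is the carbon chain C8, C9, C4, C2. C2-S3 and C8-S3 break. C2-C4 rises to a double bond, C9-C8 rises to a double bond, and C4-C9 drops to a single bond. The one group changed is the substituent on C9: an acetyl group in the acetyl member, a methyl group in the methyl member. On each side that group sits directly on C9, an atom whose bonds change. C9 is bonded to C4 and C8 on both sides, and on the right-hand side the group stands on the diene carbon that carries the methylene end C8.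

Both reaction energies are defined alike: the difference between the separate, relaxed molecules of the two sides, with the left-hand side subtracted; the same structures, those optimised at B3LYP-D3(BJ)/def2-SVP, are used at both levels; the reaction energies compared are electronic ones, for the gas phase; lower means more negative or less positive, and a lower member is named only where the two differ by more than 1.0 kcal/mol.

The acetyl member has a reaction energy of 10.8 kcal/mol at B3LYP-D3(BJ)/def2-SVP, the methyl member one of 9.0 kcal/mol: the methyl member is lower in reaction energy by 1.8 kcal/mol.

At ωB97M-V/def2-TZVP the acetyl member shows a reaction energy of 20.2 kcal/mol, the methyl member one of 17.9 kcal/mol; the difference comes to 2.3 kcal/mol, and the lower value belongs to the methyl member.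

Run the methyl member's reaction forwards and the acetyl member's backwards, on paper: the energy of that exchange is the methyl member's reaction energy less the acetyl member's.

The acetyl member's reaction energy shifts by +9.4 kcal/mol between B3LYP-D3(BJ)/def2-SVP and ωB97M-V/def2-TZVP; the methyl member's shifts by +8.9 kcal/mol; the difference between the two changes by 0.5 kcal/mol, from -1.8 kcal/mol to -2.3 kcal/mol.

From 294 reactions of this class 438 pairs were formed and counted: signs aside, the median is 9.0 kcal/mol for a reaction energy's shift and 0.7 kcal/mol for a difference's change, and 1.4 kcal/mol bounds the change in eight pairs out of ten; a lower member is named at B3LYP-D3(BJ)/def2-SVP in 330 pairs; at ωB97M-V/def2-TZVP that member stays lower in 295, gives way in none, and the call is too close in 35; this pair was itself counted for the class.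

If a pair is a new one of this class, take the difference at ωB97M-V/def2-TZVP to be its value at B3LYP-D3(BJ)/def2-SVP: within 1.4 kcal/mol of that value eight times out of ten; the ranking is kept in 295 of 330 ranked pairs; a difference changes by 0.7 kcal/mol in the median, a reaction energy on its own shifts by 9.0 kcal/mol: at least twice as much; the accuracy of either level is not what these counts test.

In this pair the difference changes by 0.5 kcal/mol, within the rule's 1.4 kcal/mol; at B3LYP-D3(BJ)/def2-SVP as at ωB97M-V/def2-TZVP, the lower reaction energy belongs to the methyl member.

How often such an estimate holds was counted on some computed cases of the class; for further cases it may hold less often.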